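Start with what sits on and next to the reacting atoms, and read it straight off the drawing: `COC(=O)c1cc[c:1]([N+:5]#[C-:3])cc1>>COC(=O)c1cc[c:1]([C:3]#[N:5])cc1`. As drawn, from left to right, this step is a rearrangement of an isocyanide to a nitrile.

Which atoms do you watch? Three of them: C1, N5 and C3. C1 is a carbon of a benzene ring, and each of its two ring neighbours carries a hydrogen. What does C1 bear in the reactant, `[C-:3]#[N+:5][c:1]1ccc(C(=O)OC)cc1`? It bears the isocyano group, attached through its nitrogen, N5. N5 carries a formal positive charge and is joined by a triple bond to C3. C3 is the terminal atom of the group: it carries a formal negative charge and has no other neighbour.

What else is on the molecule? Opposite C1, across the ring, stands a methyl ester group, attached through its carbonyl carbon. The benzene ring has six carbons, and four of them bear hydrogen.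

Now, how many bonds change? Two. C1-N5 breaks, and C1-C3 forms. Look at what that does to the group on the ring: the atom attached to the ring changes from N5 to C3, while N5 and C3 stay joined to each other. The ester group and the ring hydrogens appear on both sides as drawn.

What is new in the product, `COC(=O)c1cc[c:1]([C:3]#[N:5])cc1`? C1 now bears the cyano group through the new bond C1-C3, N5 is the terminal atom, and the two formal charges are gone.

In this class one molecule passes through the saddle point; level, geometries and harmonic frequencies: B3LYP-D3(BJ)/def2-SVP, gas phase; both barriers count from the reactant at its lowest located minimum. The energy that vibrations keep at absolute zero, the zero-point energy, differs between starting point and saddle point: that difference is added. This reaction's barrier: 42.4 kcal/mol in electronic energy, 40.8 kcal/mol with zero-point energy; the correction is -1.6 kcal/mol. Four in five of 192 counted reactions of the class show a correction from -1.8 kcal/mol to -1.6 kcal/mol, median -1.6 kcal/mol. What to try on a further reaction of the class: take off 1.6 kcal/mol, allow a margin of 0.2 kcal/mol; at least four cases in five stayed inside that. 42.4 kcal/mol less 1.6 kcal/mol leaves 40.8 kcal/mol; computed: 40.8 kcal/mol; the gap, 0.0 kcal/mol, lies inside the margin.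

How often such an estimate holds was counted on some computed cases of the class; for further cases it may hold less often.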